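Reading the two partners as drawn, I start with what hangs on the atoms that have to react. In `CC(=O)[CH:9]=[N+:1]=[N-:2]` the acetyl group sits directly on C9, the carbon end of the diazo unit, and that carbon also carries one hydrogen. The unit runs on from C9 through N1 to N2, the bare nitrogen at the outer end. In `CC(C)[C:8]#[C:7]C` the triple bond has two different neighbours: an isopropyl group on C8 and a methyl group on C7.

The job is a ring closure. C9 and N2 are the two ends that must each find an alkyne carbon, and N1 stays between them. The alkyne has two distinct ends, so there are two ways to line the partners up.

On path 2, drawn as `CC(=O)[CH:9]=[N+:1]=[N-:2].CC(C)[C:8]#[C:7]C>>CC(=O)[C@@H:9]1[N:1]=[N:2][C:7](C)=[C:8]1C(C)C`, two bonds form: C9-C8 and N2-C7. The carbon bearing the isopropyl group ends up right beside the carbon bearing the acetyl group, and the methyl-bearing carbon sits on N2. On path 1, drawn as `CC(=O)[CH:9]=[N+:1]=[N-:2].CC(C)[C:8]#[C:7]C>>CC(=O)[C@@H:9]1[N:1]=[N:2][C:8](C(C)C)=[C:7]1C`, the two new bonds are C9-C7 and N2-C8. Here the methyl-bearing carbon lands beside the acetyl-bearing carbon, and the isopropyl-bearing carbon sits on N2. In both products C9-N1 drops to a single bond, and C7-C8 drops from a triple to a double bond. Each product is a five-membered ring, and the two rings are isomers with the isopropyl and methyl groups swapped.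

That leaves plain questions for a chemist choosing a substrate. How far have the new bonds come at each transition state? Does one new bond run ahead of the other on either path? How high is each barrier? Does it matter for the barrier whether the isopropyl group or the methyl group ends up next to the acetyl-bearing carbon?

Both transition states have the reacting atoms in a ring of five atoms, and both are s-trans, with the oxygen of the carbonyl group on C9 on the side of its bond to C9 away from C9-N1. To judge progress, bond orders are Wiberg bond orders in the IAO basis, at B3LYP-D3(BJ)/def2-SVP. Path 2 comes first. Its optimised structure has 2.28 Å for C9-C8 and 2.21 Å for N2-C7 at the transition state of path 2. Within that structure, C9-C8 and N2-C7 are about equally far along at the transition state of path 2. Turning to path 1, the optimised structure has 2.30 Å for C9-C7 and 2.20 Å for N2-C8 at the transition state of path 1, and there C9-C7 and N2-C8 are about equally far along at the transition state of path 1.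

With both structures in hand, the question for anyone planning the reaction is the height of the two barriers. Unless the sentence names something else, read every energy as electronic energy at ωB97M-V/def2-TZVP on geometries from B3LYP-D3(BJ)/def2-SVP in the gas phase and every barrier as measured from the separated molecules. The barrier in electronic energy above the separated molecules at ωB97M-V/def2-TZVP//B3LYP-D3(BJ)/def2-SVP in the gas phase on path 2, 19.8 kcal/mol, and that on path 1, 19.7 kcal/mol, are about the same. As a single gap, the barrier in electronic energy above the separated molecules at ωB97M-V/def2-TZVP//B3LYP-D3(BJ)/def2-SVP in the gas phase of path 1 and that of path 2 lie 0.1 kcal/mol apart, which counts as about the same. Path 1 and path 2 lie too close to name a winner.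

Where do the two transition states stand on the way from the partners to the rings? The transition state is early in both paths. The two paths are about the same in the mean share of their change in bond order that the two forming bonds have made and the synchronicity, all at the transition state. What separates the two structures is the pairing itself: on path 2 C9 meets the isopropyl-bearing carbon, and on path 1 it meets the methyl-bearing carbon.

What about the rings themselves, once they are closed? The reaction energy in electronic energy between the separate, relaxed molecules of the two sides at ωB97M-V/def2-TZVP//B3LYP-D3(BJ)/def2-SVP in the gas phase on path 2, -49.4 kcal/mol, and that on path 1, -49.2 kcal/mol, are about the same. For the method behind the geometries, the barrier in electronic energy above the separated molecules at B3LYP-D3(BJ)/def2-SVP in the gas phase on path 2, 15.5 kcal/mol, and that on path 1, 15.5 kcal/mol, are about the same.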